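Which bonds have to be made and broken between the labelled atoms in `C[C:7]#[N+:5][O-:6].FC(F)(F)Oc1ccc([C:3]#[N:8])cc1>>C[c:7]1[n:5][o:6][c:3](-c2ccc(OC(F)(F)F)cc2)[n:8]1`, and what barrier does this step carry? The step drawn here, read from left to right, is a 1,3-dipolar cycloaddition of a nitrile oxide to a nitrile.

Two bonds have to be made, C7-N8 and O6-C3, and no bond breaks outright. The nitrile oxide `C[C:7]#[N+:5][O-:6]` is a chain of three reacting atoms: C7 bears a methyl group and is triple-bonded to N5, N5 carries the formal positive charge, and O6, singly bonded to N5, carries the formal negative charge. The nitrile `FC(F)(F)Oc1ccc([C:3]#[N:8])cc1` brings two reacting atoms: C3 is triple-bonded to N8 and bears a benzene ring, and the ring position para to C3 carries a trifluoromethoxy group. That group, with its three fluorine atoms, stands outside the reacting atoms. The carbon end of the dipole, C7, pairs with N8, and the oxygen end, O6, pairs with C3. Neither C7-N5 nor N8-C3 remains triple in the product. At the saddle point the reacting atoms form a ring of five atoms. The product `C[c:7]1[n:5][o:6][c:3](-c2ccc(OC(F)(F)F)cc2)[n:8]1` has a new five-membered ring, closed by the new bonds C7-N8 and O6-C3; in it C7 bears the methyl group, C3 bears the substituted benzene ring, and N5, O6 and N8 bear no substituent.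

Geometries from B3LYP-D3(BJ)/def2-SVP; on them electronic energies in the gas phase, barriers from the separated molecules. The barrier of this step: 9.5 kcal/mol at B3LYP-D3(BJ)/def2-SVP; 12.0 kcal/mol at B3LYP-D3(BJ)/def2-TZVP; the move, +2.5 kcal/mol. Among the 32 steps of its class computed alike the median move is +2.8 kcal/mol; between +1.9 kcal/mol and +3.6 kcal/mol lie eight of ten: this step lies inside that span. For a next step of this class computed alike: add the class's median to the barrier at B3LYP-D3(BJ)/def2-SVP and allow for 0.9 kcal/mol: in eight of ten or more of these steps the sum lay that near the barrier at B3LYP-D3(BJ)/def2-TZVP. For this step the sum is 12.3 kcal/mol and the barrier at B3LYP-D3(BJ)/def2-TZVP 12.0 kcal/mol: 0.3 kcal/mol apart, within the allowance; taken as it is, the barrier at B3LYP-D3(BJ)/def2-SVP misses that at B3LYP-D3(BJ)/def2-TZVP by 2.5 kcal/mol; this step is itself among the 32 steps counted.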